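In `C[C:3](=[O:1])[N-:2][N+:9]#[C:4]c1ccoc1>>C[c:3]1[o:1][c:4](-c2ccoc2)[n:9][n:2]1` the one bond to be made is C4-O1.

The step drawn here, read from left to right, is a ring closure of an N-acyl nitrile imine to a 1,3,4-oxadiazole.

On the left stands an open chain that carries two formal charges and is neutral overall. Its acetyl end has a methyl group on C3, and C3 holds O1 by a double bond and N2 by a single bond. N2 bears the negative charge and is tied to N9, which bears the positive charge. N9 is joined to C4 by a triple bond, and C4 carries a furan ring, attached through a ring carbon one atom removed from the furan oxygen. On the right stands a five-membered ring of O1, C3, N2, N9 and C4, with no formal charge anywhere. The new C4-O1 bond closes that ring, with O1 now between C3 and C4. No bond of the reactant breaks. C3-O1 drops to a single bond. N2-C3 rises to a double bond. C4-N9, a triple bond on the left, is a double bond in the ring.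

Each reaction energy is taken between the reactant and the product, each at its lowest located minimum; both levels are run on one set of geometries, from B3LYP-D3(BJ)/def2-SVP; all energies are electronic energies in the gas phase.

This step's reaction energy reads -32.4 kcal/mol at B3LYP/def2-SVP and -33.4 kcal/mol at B3LYP-D3(BJ)/def2-SVP: a shift of -1.0 kcal/mol.

Within the class, over 134 counted steps, the same change of level shifts the reaction energy by -0.9 kcal/mol in the median, by -1.0 kcal/mol to -0.5 kcal/mol in eight of ten; this step, one of those counted, lies at the lower end of that span.

With a further step of this class in hand, the reaction energy at B3LYP-D3(BJ)/def2-SVP is estimated as the one at B3LYP/def2-SVP less 0.9 kcal/mol, give or take 0.4 kcal/mol, as far as that span reaches from the median; such a margin covers the move from one level to the other and says nothing of the error left at the second.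

For this step the rule yields -32.4 kcal/mol less 0.9 kcal/mol, that is -33.3 kcal/mol; at B3LYP-D3(BJ)/def2-SVP the calculation gives -33.4 kcal/mol, 0.1 kcal/mol away, inside the margin. With the geometries unchanged, a better level, ωB97M-V/def2-TZVP, gives this step a reaction energy of -42.6 kcal/mol.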